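`c1coc([CH2:4][OH:3])n1.COC[N:9]=[CH2:6]>>c1coc([CH:4]=[O:3])n1.COC[NH:9][CH3:6]`

`Fc1cccc([CH2:4][OH:3])c1.COC[N:9]=[CH2:6]>>Fc1cccc([CH:4]=[O:3])c1.COC[NH:9][CH3:6]`

The two reactions drawn here belong to one class: read from left to right, each is an uncatalysed transfer of two hydrogens from an alcohol to an imine.

The imine stays the same in the oxazol-2-yl member and the 3-fluorophenyl member: a methylene end, C6, double-bonded to N9, which carries a methoxymethyl group. The working end of the alcohol stays the same too. C4 carries O3, H4, a second hydrogen that remains in place, and a ring, while O3 carries H3.

Reading the drawing, H4 moves from C4 to C6, and H3 moves from O3 to N9. Two bonds form, H4-C6 and H3-N9, and two break, H4-C4 and O3-H3. C4-O3 rises to a double bond, and C6-N9 drops to a single bond.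

The one change is the ring on C4, an atom that gives up H4. In the oxazol-2-yl member, this is a five-membered ring holding one oxygen and one nitrogen, attached through the carbon between them. In the 3-fluorophenyl member, it is a benzene ring with fluorine meta to C4.

Each alcohol ends as the aldehyde with its ring still on C4. The imine ends as a secondary amine: N9 holds the former H3, and C6 is a methyl group that includes H4.

At 1.0 kcal/mol or less a gap counts as too close to call; the barriers are given in electronic energy, in the gas phase; for either member a barrier is the height above the separated molecules; each structure is the one optimised at B3LYP-D3(BJ)/def2-SVP, whatever the level of its energy.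

At B3LYP-D3(BJ)/def2-SVP the calculation gives 17.3 kcal/mol for the oxazol-2-yl member and 13.7 kcal/mol for the 3-fluorophenyl member; the 3-fluorophenyl member's is the lower by 3.6 kcal/mol.

At ωB97M-V/def2-TZVP, the oxazol-2-yl member has a barrier of 30.0 kcal/mol and the 3-fluorophenyl member one of 25.6 kcal/mol: the two lie 4.4 kcal/mol apart, and the 3-fluorophenyl member has the lower barrier.

With the change of level the oxazol-2-yl member's barrier moves by +12.7 kcal/mol and the 3-fluorophenyl member's by +11.9 kcal/mol; with its sign, as the 3-fluorophenyl member's barrier less the oxazol-2-yl member's, the gap reads -3.6 kcal/mol and then -4.4 kcal/mol: a move of 0.8 kcal/mol.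

Across 192 counted pairs of 189 reactions in this class, barriers move by 11.0 kcal/mol in the median, gaps by 0.3 kcal/mol, each taken without its sign; in eight of ten pairs the gap moves by 0.7 kcal/mol at most; of the 103 pairs whose gap is called at B3LYP-D3(BJ)/def2-SVP, the order at ωB97M-V/def2-TZVP is the same in 89, the reverse in none and too close to call in 14; this pair is one of those counted.

If a further pair of this class is in question, the gap at ωB97M-V/def2-TZVP is estimated as the gap at B3LYP-D3(BJ)/def2-SVP, plus or minus 0.7 kcal/mol in eight cases of ten; against a gap's 0.3 kcal/mol, a barrier's own median move is 11.0 kcal/mol: twice as much or more; none of these numbers says how accurate either level is.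

With 0.8 kcal/mol, the move of this pair's gap lies beyond the allowance of 0.7 kcal/mol; and the order stands: the lower barrier is the 3-fluorophenyl member's at B3LYP-D3(BJ)/def2-SVP and at ωB97M-V/def2-TZVP.

How often such an estimate holds was counted on some computed cases of the class; for further cases it may hold less often.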